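Look at the reaction on the board: `FC(F)(F)[C:5]([CH:6]=[CH2:7])=[O:4].CCO[CH:8]=[CH2:1]>>CCO[C@@H:8]1[O:4][C:5](C(F)(F)F)=[CH:6][CH2:7][CH2:1]1`. As drawn, from left to right, this step is a hetero-Diels-Alder reaction of a heterodiene with an alkene.

Which bonds have to be made? Two of them: C7-C1 forms, joining one methylene end to the other, and O4-C8 forms, joining the carbonyl oxygen to the carbon that carries the ether oxygen. And which have to be broken outright? None; the remaining changes are changes of bond order, and you can read them off the two molecules.

Take the heterodiene `FC(F)(F)[C:5]([CH:6]=[CH2:7])=[O:4]`. Its reacting chain runs O4, C5, C6, C7, with a double bond between O4 and C5, a single bond between C5 and C6, and a double bond between C6 and C7. C5 bears the trifluoromethyl group, C6 carries one hydrogen, and C7 is a methylene end. Now the alkene `CCO[CH:8]=[CH2:1]`, which is ethyl vinyl ether. C8 bears the ethoxy oxygen and one hydrogen, and C1 is a methylene end.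

What becomes of those double bonds? C5-O4 drops to a single bond, C7-C6 drops to a single bond, and C1-C8 drops to a single bond, while C6-C5 rises to a double bond. At the saddle point the reacting atoms form a ring of six atoms, and the shape of this transition state is exo.

What do you hold at the end? The product `CCO[C@H:8]1[CH2:1][CH2:7][CH:6]=[C:5](C(F)(F)F)[O:4]1` has a new six-membered ring with O4 as its one oxygen. C8 now bears the ethoxy group, O4 and one hydrogen, C5 bears the trifluoromethyl group and the ring's one double bond, and C7 and C1 are neighbouring methylene groups.

The geometries come from B3LYP-D3(BJ)/def2-SVP; the barriers, electronic energies in the gas phase, count from the separated molecules. This step's barrier is 5.3 kcal/mol at B3LYP-D3(BJ)/def2-SVP and 12.8 kcal/mol at ωB97M-V/def2-TZVP: it moves by +7.5 kcal/mol. The 153 steps of its class computed alike show +7.1 kcal/mol in the median for that change, eight of ten between +6.2 kcal/mol and +8.0 kcal/mol: this step lies inside that span. What to allow for on a next step of this class computed alike: 0.9 kcal/mol around the barrier at B3LYP-D3(BJ)/def2-SVP with the class's median added, as in eight of ten or more of these steps. For this step the sum is 12.4 kcal/mol and the barrier at ωB97M-V/def2-TZVP 12.8 kcal/mol: 0.4 kcal/mol apart, within the allowance.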